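Question: in the step `[OH+]=C([CH:8]=[CH2:1])/[C:2](F)=[CH:3]/F>>OC1=[C:2](F)[C@@H:3](F)[CH2:1][CH+:8]1`, how far along its path does the saddle point lie, how does that go with the reaction energy, and does this step go with its class?

The bond that has to be made is C1-C3, and it forms between the two end carbons of an open chain. No bond is broken outright: C1-C8 drops to a single bond, and C2-C3 drops to a single bond. The reactant is a cation built on a chain of five carbons. The middle carbon of that chain carries a doubly bonded oxygen, and this oxygen bears one hydrogen and the positive charge. One arm of the chain is the vinyl unit of C8 and C1, and the other arm is the fluorinated unit of C2 and C3. The product is a ring of five carbons, and the oxygen stands outside that ring as a hydroxy group. Reactant and product are isomers, and each bears a single positive charge. The step drawn here, read from left to right, is a Nazarov cyclisation.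

Now the reacting atoms and what they bear. C1 is a methylene end: it bears two hydrogens and no other group, in the reactant and in the product. C3 bears one fluorine and one hydrogen, and in the product it is a stereocentre, drawn with one configuration. C2, next to C3, bears one fluorine and no hydrogen. C8, next to C1, bears one hydrogen. The carbon between C2 and C8 bears the oxygen in both structures. In the product, the double bond stands between that carbon and C2, the hydroxy group sits on that same carbon, and the formal positive charge stands on C8. The new ring therefore carries its two fluorines on the neighbouring carbons C2 and C3, and its methylene group on C1 lies between C3 and C8. Oxygen and fluorine are the only atoms in either structure besides carbon and hydrogen.

How far a bond has come means the share that it has made of its change in Wiberg bond order between the path's two ends; energies are electronic, at B3LYP-D3(BJ)/def2-SVP, in the gas phase, counted from the minimum at the reactant end of the path. 17.1 kcal/mol is the barrier, -1.8 kcal/mol the reaction energy. At the saddle point C1-C3 measures 2.14 Å (bond order 0.40). There the forming bond has come 40% of its way; in its class, 134 steps computed alike, the median is 40% and eight of ten lie between 33% and 50%: this step lies inside that span. Cut in two at their median reaction energy, -5.8 kcal/mol, these steps part so: the half with the lower reaction energies has its saddle points at a median of 36%, the other half at 46%: in this class the bonds have come less far at the saddle points of the steps with the lower reaction energies; this step is of the half with the higher reaction energies. Taken class by class, 154 classes computed alike: the classes' saddle points lie at a median of 26% in the third with the most downhill median reaction energies (-108.0 kcal/mol to -35.0 kcal/mol), 39% in the middle third, 51% in the third at the uphill end (-10.0 kcal/mol to +38.3 kcal/mol); this step's class, at -5.8 kcal/mol, belongs to the last third; for related steps textbooks know this direction, the more downhill the earlier the saddle point, as the Hammond postulate. Within 10 points of the median of this step's class: there lie eight of ten or more of its steps, and so much a next step of the class has to allow for; less far the lower that next step's reaction energy.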